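`[Au+:5]<-1(<-[P:2](c2ccccc2)(c2ccccc2)c2ccccc2)<-[C:4](#[C:6]1C)c1ccc(SC[C@@H]2CCCC[C@H]2C(=[O:1])NCC#N)cc1[NH2:3]`

Next to Au5 sit P2 and the alkyne carbons C4 and C6, and that group is where I start reading the step: `[Au+:5]<-1(<-[P:2](c2ccccc2)(c2ccccc2)c2ccccc2)<-[C:4](#[C:6]1C)c1ccc(SC[C@@H]2CCCC[C@H]2C(=[O:1])NCC#N)cc1[NH2:3]>>[Au:5]([C:4]1c2ccc(cc2[NH2+:3][C:6]=1C)SC[C@@H]1CCCC[C@H]1C(NCC#N)=[O:1])<-[P:2](c1ccccc1)(c1ccccc1)c1ccccc1`. The step is the attack of an ortho heteroatom on an aryl alkyne bound to gold. In the starting complex Au5 bears triphenylphosphine. The origin of structures and energies is the neural network potential OrbMol v2. Arrows in the drawing mark atoms through which ligands lend electrons to the metal, and arrows from neighbouring carbons stand for one side-on hold. Here C4 and C6 carry that shared hold on the gold, and P2 has its own mark.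

Following the skeleton out from the metal: C6 carries a methyl group, C4 sits on a benzene ring, and the ring carbon next door carries the amino nitrogen N3, with H3 on it. Further round the same ring, a sulfur links through a methylene to a cyclohexane, and the neighbouring cyclohexane carbon holds an amide whose carbonyl oxygen is O1 and whose nitrogen bears a cyanomethyl group. In the drawing C6-N3 forms while Au5-C6 breaks. That gives a new ring holding N3, C6 and C4, fused to the benzene ring, with Au5 on C4 and the methyl group on C6. The end drawing puts the plus charge on N3, where the start drawing puts it on Au5. The complex carries one positive charge in all, with no counterion.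

Questions for my notes: how far apart are C6 and N3 at the top of the barrier, how does Au5 shift along the alkyne, does it keep P2, and does H3 reach O1 on the way? And what does the climb cost?

Shape first, starting with the atoms that join. At the top of the barrier C6-N3 is 2.31 Å, in the final form 1.50 Å. Then the gold. In the starting form Au5-C6 is 2.30 Å, at the top of the barrier 2.69 Å, in the final form 3.02 Å. In the starting form Au5-C4 is 2.31 Å, at the top of the barrier 2.12 Å, in the final form 2.06 Å. In the starting form the angle Au5-C4-C6 is 74°, at the top of the barrier 103°, in the final form 124°. Now the alkyne. C4-C6 runs from 1.22 Å through 1.26 Å at the top of the barrier to 1.34 Å. Then the phosphorus. Au5-P2 measures 2.29 Å at the top of the barrier, against 2.30 Å in the starting form and 2.31 Å in the final form. The angle P2-Au5-C4 moves from 171° at the top of the barrier to 165° in the final form. Last, the side chain. In the starting form the contact H3···O1 is 4.4 Å, at the top of the barrier 2.1 Å, in the final form 1.8 Å.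

On to the energies. OrbMol v2 imitates ωB97M-V/def2-TZVPD; a small network trained at this level on similar steps corrected the electronic energies. Zero-point energy is left out of the electronic energies. Numbers mean gas-phase electronic energy, counted from the starting minimum, where nothing else is named. The step takes a climb of 20.8 kcal/mol in electronic energy to the saddle point. The barrier is that of one starting conformer. The final form faces an activation barrier of 24.8 kcal/mol in electronic energy for the way back. The second minimum sits 4.0 kcal/mol below the first in electronic energy. The thermal terms were taken from the uncorrected potential. With those terms the step carries a free energy barrier of 22.3 kcal/mol at 298 K and one atmosphere (low modes treated after Grimme). In free energy at 298 K, the end minus the start is 1.3 kcal/mol.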